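Let's begin at the reactant end of the path, before any bond has started to change. You have two separate molecules there, and the reaction as drawn is `COC(=O)C[C:5]#[N+:9][S-:7].C[Se][CH:1]=[CH2:2]>>COC(=O)C[C:5]1=[N:9][S:7][CH2:2][C@H:1]1[Se]C`. As drawn, from left to right, this step is a 1,3-dipolar cycloaddition of a nitrile sulfide to an alkene.

What sits on the left? One molecule holds a chain of three labelled atoms: C5, N9 and S7. C5 is joined to N9 by a triple bond, N9 carries a formal positive charge, and S7, at the end of the chain, carries a formal negative charge. What does C5 bear? It has one substituent, a methylene group, and that methylene group is joined to the carbonyl carbon of a methyl ester. S7 bears nothing beyond its bond to N9.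

And the other molecule? It is an alkene, with a double bond between C1 and C2. C1 carries one hydrogen and a selenium atom, and that selenium atom bears a methyl group. C2 is a methylene end, with two hydrogens and no other group.

Now read the right-hand side. Which atoms have met? C5 is bonded to C1, a new bond. S7 is bonded to C2, a second new bond. Two bonds form, and no bond breaks. C1-C2 drops to a single bond. C5-N9 is triple on the left and double on the right. N9 and S7 stay joined, and the product is drawn with no formal charges.

Which way round does the alkene go? You can read that off the labels: C1, the carbon with the selenium group, goes to C5, and C2, the methylene end, goes to S7.

What does the product look like? It is drawn with a five-membered ring of three carbons, one nitrogen and one sulfur. C5 stands in that ring and keeps its methylene link to the ester. C1 keeps its hydrogen and its selenium group, and it is drawn as a stereocentre. C2 is a ring methylene group between C1 and S7.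

Counted from the complex of the two partners, the energies are electronic, at B3LYP-D3(BJ)/def2-SVP in the gas phase; how far a bond has come is measured by the share made of its change in Wiberg bond order from end to end of the path. 13.6 kcal/mol is the barrier, -38.0 kcal/mol the reaction energy. The saddle point in numbers: C5-C1 2.27 Å (bond order 0.27) and S7-C2 2.72 Å (bond order 0.28). On the mean the two forming bonds have come 28% of their way at the saddle point; the 410 steps of its class computed alike show a median of 27%, eight of ten between 22% and 32%: this step lies inside that span. Of these steps the half with a reaction energy of -33.6 kcal/mol or under has its saddle points at a median of 26%, the other half at 29%: in this class the bonds have come less far at the saddle points of the more downhill steps; this step is of the more downhill half. Three classes computed alike, in the order of their median reaction energies, each with that median and with the median of how far the bonds have come at its saddle points: this step's own class, 410 steps: -33.6 kcal/mol, 27%; 32 steps of the kind a cycloreversion of a primary ozonide to a carbonyl oxide and a carbonyl compound: -10.1 kcal/mol, 54%; 210 steps of the kind a Diels-Alder reaction of an azine with an alkene: -7.0 kcal/mol, 42%. A next step of this step's class has 5 points to allow for around the class's median: eight of ten or more of its steps keep within that; less far the more downhill that next step is. On the same geometries the more reliable ωB97M-V/def2-TZVP gives this step a reaction energy of -46.1 kcal/mol. At ωB97M-V/def2-TZVP the median reaction energy for this step's class would be about -44 kcal/mol in place of -33.6 kcal/mol. At ωB97M-V/def2-TZVP the median reaction energy for the cycloreversion of a primary ozonide to a carbonyl oxide and a carbonyl compound would be about -4 kcal/mol in place of -10.1 kcal/mol. At ωB97M-V/def2-TZVP the median reaction energy for the Diels-Alder reaction of an azine with an alkene would be about -13 kcal/mol in place of -7.0 kcal/mol.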